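Two molecules start every path here: the diene `CC(=O)O[C:1]([CH:6]=[CH2:5])=[CH2:4]`, with the ester group on C1 and methylene ends at C4 and C5, and the alkene `O=C/[CH:8]=[CH:3]/Cl`, with its chlorine on C3 and its formyl group on C8. Each diene end takes one alkene carbon, so a six-membered ring closes; the fork lies in which end takes which carbon, and then in the name that each pairing goes by. In the para paths C5-C8 and C4-C3 form, and the product is `CC(=O)O[C:1]1=[CH:6][CH2:5][C@@H:8](C=O)[C@H:3](Cl)[CH2:4]1`, with C8 three bonds from C1 in either direction round the ring. In the meta paths C5-C3 and C4-C8 form, and the product is `CC(=O)O[C:1]1=[CH:6][CH2:5][C@H:3](Cl)[C@@H:8](C=O)[CH2:4]1`, with C4 the one atom between C8 and C1. Either way two bonds form, C1-C4, C5-C6 and C8-C3 drop to single bonds, and C6-C1 rises to a double bond. Each pairing then splits by name into an endo and an exo path, which make the same bonds and lead to the same drawn product. All four have the diene s-cis, and in all four the reacting atoms form a ring of six atoms at the transition state.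

Several things are open. How far have the two new bonds come at each transition state? Which of them has come further? How high is each barrier above the shared start? What do the four reaction energies come to?

On the measure of progress, bond orders are Wiberg bond orders in the IAO basis, at B3LYP-D3(BJ)/def2-SVP. Take the para pairing in its endo form, where C4 meets C3 and C5 meets C8. The saddle point shows C5-C8 at 2.68 Å and C4-C3 at 1.99 Å at the transition state of the endo para path, and the two forming bonds have made 35% of their change in bond order on average. The exo form of this pairing makes the same two bonds. Its saddle point shows C5-C8 at 2.61 Å and C4-C3 at 2.02 Å at the transition state of the exo para path, and the two forming bonds have made 35% of their change in bond order on average. The meta pairing brings C5 to C3 and C4 to C8. In the endo form the saddle point has C5-C3 at 2.08 Å and C4-C8 at 2.44 Å at the transition state of the endo meta path, and the two forming bonds have made 36% of their change in bond order on average. In the exo form the optimised structure has C5-C3 at 2.10 Å and C4-C8 at 2.43 Å at the transition state of the exo meta path, and the two forming bonds have made 36% of their change in bond order on average. Where do these four structures stand between the separate molecules and the ring? The transition state is early in all four paths.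

How high does each path reach? Barriers are counted from the separated molecules; unless something else is named they are given in electronic energy, in the gas phase, at ωB97M-V/def2-TZVP//B3LYP-D3(BJ)/def2-SVP. In rising order of the barrier in electronic energy above the separated molecules at ωB97M-V/def2-TZVP//B3LYP-D3(BJ)/def2-SVP in the gas phase: the endo para path, 15.7 kcal/mol, and the endo meta path, 16.1 kcal/mol, about the same; the exo meta path, 17.4 kcal/mol, and the exo para path, 17.5 kcal/mol, about the same.

Now the two endo paths side by side. The barrier in electronic energy above the separated molecules at ωB97M-V/def2-TZVP//B3LYP-D3(BJ)/def2-SVP in the gas phase of the endo meta path and that of the endo para path lie 0.4 kcal/mol apart, which counts as about the same. The endo para path and the endo meta path lie too close to name a winner. Beside the endo para path stand the two exo paths. The barrier in electronic energy above the separated molecules at ωB97M-V/def2-TZVP//B3LYP-D3(BJ)/def2-SVP in the gas phase of the exo para path lies 1.8 kcal/mol above that of the endo para path. The barrier in electronic energy above the separated molecules at ωB97M-V/def2-TZVP//B3LYP-D3(BJ)/def2-SVP in the gas phase of the exo meta path lies 1.7 kcal/mol above that of the endo para path. What reaction energy does each pairing come to? In rising order of the reaction energy in electronic energy between the separate, relaxed molecules of the two sides at ωB97M-V/def2-TZVP//B3LYP-D3(BJ)/def2-SVP in the gas phase: the endo meta path, -50.6 kcal/mol, and the exo meta path, -50.6 kcal/mol, about the same; the endo para path, -48.4 kcal/mol, and the exo para path, -48.4 kcal/mol, about the same.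

What else sets the transition states apart? Which of the two new bonds has come further on each path? In the para pairing, C4-C3 is further along than C5-C8 at the transition state of the endo para path, and C4-C3 is further along than C5-C8 at the transition state of the exo para path. In the meta pairing, at the transition state of the endo meta path, C5-C3 is further along than C4-C8. In the exo form of this pairing, C5-C3 at the transition state of the exo meta path, 2.10 Å, is shorter than C4-C8, 2.43 Å. How evenly do the two new bonds develop along the series? In rising order of the synchronicity at the transition state: the endo para path, 0.55; the exo para path, 0.63; the endo meta path, 0.74; the exo meta path, 0.80.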